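In `C[C:5]([N+](=O)[O-])=[CH2:10].N#Cc1cccc([C:4](=[O:3])[O:1][OH:7])c1>>C[C@:5]1([N+](=O)[O-])[CH2:10][O:7]1.N#Cc1cccc([C:4]([OH:3])=[O:1])c1`, three bonds have to be made, C10-O7, C5-O7 and H7-O3, and two have to be broken, O7-H7 and O7-O1. The step drawn here, read from left to right, is an epoxidation of an alkene by a peracid (the Prilezhaev reaction).

Where does each atom go? O7 is the outer oxygen of the peracid `N#Cc1cccc([C:4](=[O:3])[O:1][OH:7])c1`, and in that molecule it is bonded to O1 and to H7. It leaves both of them and ends up on both alkene carbons, C5 and C10, so a three-membered ring closes in `C[C@:5]1([N+](=O)[O-])[CH2:10][O:7]1`. C5 carries the methyl group and the nitro group, and C10 is the methylene end. The bond C10-C5 drops to a single bond in that ring.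

And what becomes of the rest of the peracid? H7 lands on O3, the oxygen drawn double to C4. C4-O3 drops to a single bond, O1-C4 rises to a double bond, and the acid `N#Cc1cccc(C(=O)O)c1` stands on the right. The cyano group keeps its bonds as drawn, and so does the nitro group.

All of this passes through one saddle point. That saddle point and the minima on both sides were optimised at B3LYP-D3(BJ)/def2-SVP, and every other level here is a single point on those geometries. How high is the barrier on each level, and how far does each number lie from that of the optimisation? The level is B3LYP-D3(BJ)/def2-SVP in the gas phase, the energies are given in electronic energy and a barrier is counted from the separated molecules, unless something else is named. For the structures as optimised, the calculation arrives at a barrier that comes to 15.2 kcal/mol above the separated molecules, in electronic energy at B3LYP-D3(BJ)/def2-SVP in the gas phase.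

What do the single points give for this saddle point? The first of them yields a barrier that comes to 18.0 kcal/mol above the separated molecules, in electronic energy at B3LYP/6-31G(d)//B3LYP-D3(BJ)/def2-SVP in the gas phase. A change of basis set alone brings a barrier that comes to 17.0 kcal/mol above the separated molecules, in electronic energy at B3LYP-D3(BJ)/def2-TZVP//B3LYP-D3(BJ)/def2-SVP in the gas phase. Another functional on the original basis set brings a barrier that comes to 18.3 kcal/mol above the separated molecules, in electronic energy at PBE0-D3(BJ)/def2-SVP//B3LYP-D3(BJ)/def2-SVP in the gas phase. The fourth single point yields a barrier that comes to 28.8 kcal/mol above the separated molecules, in electronic energy at M06-2X/6-311+G(d,p)//B3LYP-D3(BJ)/def2-SVP in the gas phase. The fifth yields a barrier that comes to 26.5 kcal/mol above the separated molecules, in electronic energy at ωB97X-D/def2-TZVP//B3LYP-D3(BJ)/def2-SVP in the gas phase.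

Now the other end of the step: what separates the products from the reactants? The level of the optimisation assigns the step a -48.9 kcal/mol reaction energy between the separate, relaxed molecules of the two sides, in electronic energy at B3LYP-D3(BJ)/def2-SVP in the gas phase. The first single point assigns it a -46.7 kcal/mol reaction energy between the separate, relaxed molecules of the two sides, in electronic energy at B3LYP/6-31G(d)//B3LYP-D3(BJ)/def2-SVP in the gas phase. The change of basis set alone brings a -45.9 kcal/mol reaction energy between the separate, relaxed molecules of the two sides, in electronic energy at B3LYP-D3(BJ)/def2-TZVP//B3LYP-D3(BJ)/def2-SVP in the gas phase. The other functional on the original basis set brings a -54.6 kcal/mol reaction energy between the separate, relaxed molecules of the two sides, in electronic energy at PBE0-D3(BJ)/def2-SVP//B3LYP-D3(BJ)/def2-SVP in the gas phase. The fourth single point assigns a -55.8 kcal/mol reaction energy between the separate, relaxed molecules of the two sides, in electronic energy at M06-2X/6-311+G(d,p)//B3LYP-D3(BJ)/def2-SVP in the gas phase. The fifth assigns a -51.9 kcal/mol reaction energy between the separate, relaxed molecules of the two sides, in electronic energy at ωB97X-D/def2-TZVP//B3LYP-D3(BJ)/def2-SVP in the gas phase.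

How far, then, does each barrier lie from the one at the level of the optimisation? For the first single point, from B3LYP-D3(BJ)/def2-SVP to B3LYP/6-31G(d)//B3LYP-D3(BJ)/def2-SVP the barrier, counted from the separated molecules, rises by 2.8 kcal/mol; both barriers are in electronic energy in the gas phase. With the change of basis set alone, from B3LYP-D3(BJ)/def2-SVP to B3LYP-D3(BJ)/def2-TZVP//B3LYP-D3(BJ)/def2-SVP the barrier, counted from the separated molecules, rises by 1.8 kcal/mol; both barriers are in electronic energy in the gas phase. With the other functional on the original basis set, from B3LYP-D3(BJ)/def2-SVP to PBE0-D3(BJ)/def2-SVP//B3LYP-D3(BJ)/def2-SVP the barrier, counted from the separated molecules, rises by 3.1 kcal/mol; both barriers are in electronic energy in the gas phase. For the fourth single point, from B3LYP-D3(BJ)/def2-SVP to M06-2X/6-311+G(d,p)//B3LYP-D3(BJ)/def2-SVP the barrier, counted from the separated molecules, rises by 13.6 kcal/mol; both barriers are in electronic energy in the gas phase. For the fifth, from B3LYP-D3(BJ)/def2-SVP to ωB97X-D/def2-TZVP//B3LYP-D3(BJ)/def2-SVP the barrier, counted from the separated molecules, rises by 11.3 kcal/mol; both barriers are in electronic energy in the gas phase.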